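Let us put the step on the board: `CCC/[CH:9]=[N+:5]1/CCC(=O)[N-:2]1.C[CH:6]=[O:4]>>CCC[C@@H:9]1[N:5]2CCC(=O)[N:2]2[O:4][C@H:6]1C`.

Two bonds have to be made, and we name them by their atoms: C9-C6 forms and N2-O4 forms. Alongside them, C9-N5 drops to a single bond, and C6-O4 drops to a single bond. The left-hand molecule is drawn with a five-membered ring that carries a carbonyl group. In that ring N5 bears the formal positive charge, N2 bears the formal negative charge, and the two nitrogens are bonded to each other. C9 carries a propyl chain, and C6 in the partner carries a methyl group. The step drawn here, read from left to right, is a 1,3-dipolar cycloaddition of an azomethine imine to a carbonyl group. This way round is one of two ways in which these two partners could add; calculation alone does not settle which way such partners take in an experiment. The saddle point on our board has the endo shape, with the methyl group on C6 pointing to the side of N5.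

Now, when one of us says "the barrier", which number is meant? How high is this saddle point, and what becomes of that figure when we change the kind of energy, the method or the surroundings?

We need a common footing to start from: energies are given in electronic energy at ωB97M-V/def2-TZVP//B3LYP-D3(BJ)/def2-SVP in the gas phase and a barrier is counted from the separated molecules, unless something else is named. The calculation gives a barrier of 24.9 kcal/mol at ωB97M-V/def2-TZVP//B3LYP-D3(BJ)/def2-SVP in the gas phase, in electronic energy, above the separated molecules.

Let us walk through the kinds of energy, one at a time, on this same saddle point. With the zero-point term included, we write down a barrier of 27.2 kcal/mol at ωB97M-V/def2-TZVP//B3LYP-D3(BJ)/def2-SVP in the gas phase, in electronic energy with zero-point energy, above the separated molecules. The enthalpy of activation is the heat content of the saddle point minus that of the separated molecules, at constant pressure, with vibrational and thermal motion counted in. For that quantity the board carries a barrier of 26.1 kcal/mol at ωB97M-V/def2-TZVP//B3LYP-D3(BJ)/def2-SVP in the gas phase, in enthalpy, above the separated molecules. Turning to free energy, we reach a barrier of 40.5 kcal/mol at ωB97M-V/def2-TZVP//B3LYP-D3(BJ)/def2-SVP in the gas phase, in free energy (harmonic, 1 atm), above the separated molecules. A different treatment of the low modes brings us to a barrier of 40.7 kcal/mol at ωB97M-V/def2-TZVP//B3LYP-D3(BJ)/def2-SVP in the gas phase, in free energy (low modes after Grimme, 1 atm), above the separated molecules. Then we change the standard state and note a barrier of 38.6 kcal/mol at ωB97M-V/def2-TZVP//B3LYP-D3(BJ)/def2-SVP in the gas phase, in free energy (harmonic, 1 M), above the separated molecules. With both changes in place, the entry is a barrier of 38.8 kcal/mol at ωB97M-V/def2-TZVP//B3LYP-D3(BJ)/def2-SVP in the gas phase, in free energy (low modes after Grimme, 1 M), above the separated molecules.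

Next we keep the structures and swap the method. On the geometries optimised at B3LYP-D3(BJ)/def2-SVP, the saddle point's and those of the minima on both sides, the barrier in electronic energy above the separated molecules in the gas phase comes to 21.7 kcal/mol at B3LYP-D3(BJ)/def2-SVP, 22.5 kcal/mol at M06-2X/6-31G(d), 23.1 kcal/mol at PBE0-D3(BJ)/def2-TZVP, 22.1 kcal/mol at ωB97X-D/def2-SVP and 24.9 kcal/mol at ωB97M-V/def2-TZVP. Let us take these one by one. With B3LYP-D3(BJ)/def2-SVP as the reference, M06-2X/6-31G(d)//B3LYP-D3(BJ)/def2-SVP moves the barrier, counted from the separated molecules, by no more than 0.8 kcal/mol, in electronic energy in the gas phase: the two values count as about the same. Likewise, with B3LYP-D3(BJ)/def2-SVP as the reference, ωB97X-D/def2-SVP//B3LYP-D3(BJ)/def2-SVP moves the barrier, counted from the separated molecules, by no more than 0.4 kcal/mol, in electronic energy in the gas phase: the two values count as about the same. Then, with B3LYP-D3(BJ)/def2-SVP as the reference, PBE0-D3(BJ)/def2-TZVP//B3LYP-D3(BJ)/def2-SVP gives a barrier, counted from the separated molecules, that is 1.4 kcal/mol higher, in electronic energy in the gas phase.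

What about the surroundings of the molecules? At B3LYP-D3(BJ)/def2-SVP, in electronic energy, a conductor-like polarizable continuum model of toluene in place of the gas phase raises the barrier, counted from the separated molecules, by 2.1 kcal/mol. In the same way, at B3LYP-D3(BJ)/def2-SVP, in electronic energy, the SMD (solvation model based on density) continuum model of toluene in place of the gas phase raises the barrier, counted from the separated molecules, by 2.5 kcal/mol. At B3LYP-D3(BJ)/def2-SVP, in electronic energy, a conductor-like polarizable continuum model of acetonitrile in place of the gas phase raises the barrier, counted from the separated molecules, by 4.0 kcal/mol. Finally, at B3LYP-D3(BJ)/def2-SVP, in electronic energy, the SMD (solvation model based on density) continuum model of acetonitrile in place of the gas phase raises the barrier, counted from the separated molecules, by 3.6 kcal/mol.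

Where does the step lead? The step has a 27.4 kcal/mol reaction energy at B3LYP-D3(BJ)/def2-SVP in the gas phase, in electronic energy, between the minima at the two ends of the path. It also has a 19.9 kcal/mol reaction energy at ωB97M-V/def2-TZVP//B3LYP-D3(BJ)/def2-SVP in the gas phase, in electronic energy, between the minima at the two ends of the path.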